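In `C[Si](C)(C)[C:1](=[CH2:8])[CH2:5][S@:2](C)=[O:3]>>C[Si](C)(C)[C:1]([CH2:8][O:3][S:2]C)=[CH2:5]`, a trimethylsilyl group sits on C1 and a methyl group sits on S2, while C8 is a terminal methylene carbon and C5 is a methylene carbon between C1 and S2.

The step drawn here, read from left to right, is a [2,3]-sigmatropic rearrangement of an allylic sulfoxide or selenoxide (the Mislow-Evans type).

What does the reactant hold? `[CH2:8]=[C:1]([CH2:5][S@:2](C)=[O:3])[Si](C)(C)C` has a chain of three carbons, C8, C1 and C5, with a double bond between C8 and C1. C1 bears no hydrogen: its third neighbour is the silicon of the trimethylsilyl group. S2 carries three groups as drawn: C5, the methyl group and O3, which is drawn with a double bond to sulfur. S2 is drawn with a defined configuration, and the molecule is drawn with no formal charges.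

Which bonds change? O3 and C8 share no bond in the reactant, and C8-O3 forms in this step. C5-S2 breaks in the same step. C1-C5 rises to a double bond, C8-C1 drops to a single bond, and S2-O3 drops to a single bond. The bond from C1 to silicon and the bond from S2 to its methyl group are the same on both sides as drawn.

What do the reacting atoms make at the saddle point? There, C8, C1, C5, S2 and O3 form a ring of five atoms.

What is new in the product? In `[CH2:5]=[C:1]([CH2:8][O:3][S:2]C)[Si](C)(C)C`, C5 is now the terminal methylene carbon, C8 bears O3, and S2 bears O3 and its methyl group, with no configuration drawn at sulfur.

Geometries from B3LYP-D3(BJ)/def2-SVP; on them electronic energies in the gas phase, barriers from the reactant at its lowest located minimum. This step's barrier reads 17.2 kcal/mol at B3LYP/def2-SVP and 16.0 kcal/mol at B3LYP-D3(BJ)/def2-SVP, a move by -1.2 kcal/mol. Among the 99 steps of its class computed alike the median move is -0.8 kcal/mol; between -1.5 kcal/mol and +0.1 kcal/mol lie eight of ten: this step lies inside that span. For a next step of this class computed alike: add the class's median to the barrier at B3LYP/def2-SVP and allow for 0.9 kcal/mol: in eight of ten or more of these steps the sum lay that near the barrier at B3LYP-D3(BJ)/def2-SVP. This step's own sum, 16.4 kcal/mol, misses its barrier at B3LYP-D3(BJ)/def2-SVP by 0.4 kcal/mol: within the allowance; without the median added the miss is 1.2 kcal/mol; this step is one of the 99 steps counted. On the same geometries the more reliable ωB97M-V/def2-TZVP gives this step a barrier of 27.2 kcal/mol.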